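Two dienes are set against one alkyne, `C[C:6]#[C:3]C#N`, which bears a cyano group on C3 and a methyl group on C6. One diene, `CC(=O)O/[CH:9]=[CH:5]/[C:2](C)=[CH2:8]`, has an acetoxy group on its terminal carbon C9, a methyl group on C2 and an unsubstituted methylene end at C8. The other, `CS/[CH:9]=[CH:5]/[C:2](C)=[CH2:8]`, is the same diene with a methylthio group on C9 in place of the acetoxy group. The reaction as drawn for the acetoxy member is `CC(=O)O/[CH:9]=[CH:5]/[C:2](C)=[CH2:8].C[C:6]#[C:3]C#N>>CC(=O)O[C@H:9]1[CH:5]=[C:2](C)[CH2:8][C:6](C)=[C:3]1C#N`. C8 joins C6 and C9 joins C3, so two bonds form and a ring of six atoms closes. C8-C2 and C5-C9 drop to single bonds, C2-C5 rises to a double bond, and the triple bond C6-C3 becomes a double bond. The methylthio member is drawn the same way. The varied group sits directly on C9, an atom that gains a bond.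

From these structures the forecaster reasoned that the ester carbonyl would tie up the lone pair of the acetoxy oxygen. The forecaster expected the methylthio sulfur to have no such competing acceptor. Its higher-lying lone pair should donate more strongly into the diene and narrow the gap to the empty orbital of the alkyne. The larger sulfur atom should offset some of that electronic advantage. The forecaster concluded that the methylthio member should have the lower barrier by a gap that it estimated.

What follows is electronic energy at ωB97M-V/def2-TZVP on geometries from B3LYP-D3(BJ)/def2-SVP in the gas phase, with each barrier counted from the separated molecules, wherever nothing else is named. On the direction of the change, the blind forecast that the methylthio member would have the lower barrier does not hold: the barrier in electronic energy above the separated molecules at ωB97M-V/def2-TZVP//B3LYP-D3(BJ)/def2-SVP in the gas phase for the acetoxy member, 19.2 kcal/mol, is lower than that for the methylthio member, 20.8 kcal/mol. For the size of the gap, the blind forecast of 3.0 kcal/mol for the gap by which the methylthio member would lie below the other, both barriers taken in electronic energy above the separated molecules at ωB97M-V/def2-TZVP//B3LYP-D3(BJ)/def2-SVP in the gas phase, came out 4.6 kcal/mol too large. In the calculation, the barrier in electronic energy above the separated molecules at ωB97M-V/def2-TZVP//B3LYP-D3(BJ)/def2-SVP in the gas phase of the methylthio member lies 1.6 kcal/mol above that of the acetoxy member.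

The transition states come next, beginning at the atom that carries the varied group. At C9, where the group was changed, C9-C3 at the transition state of the methylthio member, 2.76 Å, is longer than that bond at the transition state of the acetoxy member, 2.57 Å. At the methylene end, C8-C6 at the transition state of the acetoxy member, 2.09 Å, is longer than that bond at the transition state of the methylthio member, 2.02 Å. How far has each bond come? The bond orders are of Wiberg's kind, in the IAO basis, at B3LYP-D3(BJ)/def2-SVP. At the transition state of the acetoxy member, C8-C6 is further along than C9-C3. Turning to the other diene, C8-C6 is further along than C9-C3 at the transition state of the methylthio member. Taking the two forming bonds as a pair, the mean share of their change in bond order that the two forming bonds have made at the transition state of the acetoxy member, 28%, and that at the transition state of the methylthio member, 28%, are about the same. How evenly the two change is a separate question: the synchronicity at the transition state of the methylthio member, 0.45, is smaller than that at the transition state of the acetoxy member, 0.59. Along the path, the transition state is early in both members. The step ends at the ring, `CC(=O)O[C@H]1C=C(C)CC(C)=C1C#N` for the acetoxy member and `CS[C@H]1C=C(C)CC(C)=C1C#N` for the methylthio member. At that end, the reaction energy in electronic energy between the separate, relaxed molecules of the two sides at ωB97M-V/def2-TZVP//B3LYP-D3(BJ)/def2-SVP in the gas phase for the acetoxy member, -64.4 kcal/mol, and that for the methylthio member, -64.9 kcal/mol, are about the same. The barriers also have a second comparison: the barrier in electronic energy above the separated molecules at B3LYP-D3(BJ)/def2-SVP in the gas phase for the acetoxy member, 11.9 kcal/mol, and that for the methylthio member, 12.2 kcal/mol, are about the same.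

Does the C9-C3 distance at the transition state go along with the barrier in this pair? In this pair the lower barrier in electronic energy above the separated molecules at ωB97M-V/def2-TZVP//B3LYP-D3(BJ)/def2-SVP in the gas phase goes with the shorter C9-C3 distance at the transition state.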